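`CCC(=O)/[CH:9]=[CH:2]/[CH2:7][B:4]1OCCO1>>CCC(=O)[C@@H:9]([CH:2]=[CH2:7])[B:4]1OCCO1`

`Brc1ccc(/[CH:9]=[CH:2]/[CH2:7][B:4]2OCCO2)cc1>>Brc1ccc([C@H:9]([CH:2]=[CH2:7])[B:4]2OCCO2)cc1`

The two reactions shown share their class: either one, taken from left to right as drawn, is a 1,3-borotropic shift of an allylboron compound.

Both reactions rest on one frame of four atoms: the carbons C9, C2 and C7 and the boron atom B4. In each of them boron belongs to a ring closed by two oxygen atoms and a two-carbon bridge, and this ring is drawn alike on both sides. On the left-hand side of the propanoyl member and of the 4-bromophenyl member stands an open-chain allylboron compound with boron at the methylene end. On the right-hand side stands an isomer with boron on the carbon that bears the varied group, next to a terminal vinyl group. The right-hand side has the bond B4-C9, which forms, and has lost B4-C7, which breaks. C7-C2 rises to a double bond and C2-C9 drops to a single bond.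

The one group that is changed is the substituent on C9: a propanoyl group in the propanoyl member, a 4-bromophenyl group in the 4-bromophenyl member. In the propanoyl member the carbonyl carbon of the group is bonded directly to C9. In the 4-bromophenyl member a ring carbon is bonded to C9, and the bromine stands on the ring carbon opposite that one. On the left-hand side the group stands on an end of the double bond to C2; on the right-hand side it stands on the carbon that carries B4. Either way it sits on C9, an atom whose bonds change.

Lower means more negative or less positive, and a lower member is named only where the two differ by more than 1.0 kcal/mol; one definition serves both members: right-hand side less left-hand side, taken between the reactant and the product, each at its lowest located minimum; reactants and products keep their gas-phase structures, and the solvent model is applied to these in a single-point calculation; the level B3LYP-D3(BJ)/def2-SVP and electronic energy are common to the four reaction energies.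

The reaction energies in the gas phase are 4.8 kcal/mol (the propanoyl member) and 6.1 kcal/mol (the 4-bromophenyl member), so that the propanoyl member lies 1.3 kcal/mol lower.

For the reaction energy in a conductor-like polarizable continuum model of toluene the calculation returns 5.1 kcal/mol for the propanoyl member and 6.3 kcal/mol for the 4-bromophenyl member; the propanoyl member's reaction energy is the lower of the two, by 1.2 kcal/mol.

The difference, the 4-bromophenyl member's reaction energy less the propanoyl member's, is what a formal exchange would cost or give: the 4-bromophenyl member's reaction forwards together with the propanoyl member's backwards.

Between the gas phase and the conductor-like model of toluene the shifts in reaction energy are +0.3 kcal/mol for the propanoyl member, +0.2 kcal/mol for the 4-bromophenyl member; that takes the difference from +1.3 kcal/mol to +1.2 kcal/mol: a change of 0.1 kcal/mol.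

Within the class (88 counted pairs from 89 reactions), this change of medium shifts a reaction energy by 0.2 kcal/mol and the difference within a pair by 0.2 kcal/mol, median sizes; in eight pairs out of ten the difference changes by at most 0.4 kcal/mol; a lower member can be named in the gas phase in 69 pairs: in the conductor-like model of toluene the same member is lower in 69, the other in none, and the call is too close in none; this pair is part of that count.

For one more pair from the class, no correction is applied: the difference in the gas phase is taken over in the conductor-like model of toluene, and eight times out of ten that misses by 0.4 kcal/mol or less; the lower member stays the lower in 69 of 69 pairs that can be ranked; here the difference is no steadier than a single reaction energy, whose median shift is 0.2 kcal/mol against 0.2 kcal/mol; whether the continuum model is right in itself, these counts do not say.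

Held against that rule, this pair's difference changes by 0.1 kcal/mol, within the rule's 0.4 kcal/mol; the ranking is the same both times: the propanoyl member lies lower in the gas phase and in the conductor-like model of toluene.

How often such an estimate holds was counted on some computed cases of the class; for further cases it may hold less often.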